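`Br[C:5]#[N+:7][O-:1].O=C[C:3](Br)=[CH2:4]>>O=C[C@@:3]1(Br)[C:5](Br)=[N:7][O:1][CH2:4]1`

`N#C[C:5]#[N+:7][O-:1].O=C[C:3](Br)=[CH2:4]>>N#C[C:5]1=[N:7][O:1][CH2:4][C@@:3]1(Br)C=O`

As drawn, from left to right, either reaction is a 1,3-dipolar cycloaddition of a nitrile oxide to an alkene.

Same in both: the alkene partner, a three-carbon aldehyde in which C3 carries a bromine atom and the carbonyl group and is double-bonded to the methylene end, C4. Also the same is the reacting chain of the nitrile oxide: C5, N7 and O1, drawn with a triple bond C5-N7, a formal positive charge on N7 and a formal negative charge on O1.

In both reactions, C5-C3 forms and O1-C4 forms, tying the two ends of the three-atom chain to the two alkene carbons. C3-C4 drops to a single bond. C5-N7 is drawn triple on the left and double on the right. No bond breaks as drawn.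

The one change is the group on C5. The bromo member has a bromine atom there; the cyano member has a cyano group, bonded to C5 through its carbon. This group sits directly on a reacting atom, one that takes a new bond.

Each product is a neutral five-membered ring running C3, C5, N7, O1, C4, with a double bond C5-N7 and a single bond N7-O1. C3 is now bonded to bromine, the carbonyl carbon, C5 and C4, and C5 still bears its varied group.

Both members' barriers are counted from the separated molecules; electronic energy and the level B3LYP-D3(BJ)/def2-SVP hold for every barrier here; which barrier is the lower is said only for gaps over 1.0 kcal/mol; no structure is optimised anew in the solvent model: the geometries are the gas-phase ones. The bromo member comes to a barrier of 6.0 kcal/mol in the gas phase, the cyano member to one of 11.9 kcal/mol: the bromo member has the lower one, by 5.9 kcal/mol. For the bromo member the barrier in a conductor-like polarizable continuum model of toluene is 7.7 kcal/mol, for the cyano member it is 13.3 kcal/mol, a gap of 5.6 kcal/mol with the bromo member as the lower. The change from the gas phase to the conductor-like model of toluene moves the bromo member's barrier by +1.7 kcal/mol and the cyano member's by +1.4 kcal/mol; the gap between the two, counted as the cyano member's barrier less the bromo member's, changes from +5.9 kcal/mol to +5.6 kcal/mol, by 0.3 kcal/mol. For the 781 pairs counted in this class, which 884 reactions make up, by size, the median move is 0.9 kcal/mol for a barrier and 0.2 kcal/mol for a gap, and eight gaps of ten move by 0.4 kcal/mol or less; the order that is called in the gas phase, in 445 pairs, stands in the conductor-like model of toluene in 420, is turned round in none and is too close to call in 25; this pair is one of those counted. As for a further pair of this class, the gap in the conductor-like model of toluene is usually found within 0.4 kcal/mol of the gap in the gas phase; a barrier by itself moves by 0.9 kcal/mol in the median, at least twice as far as a gap (0.2 kcal/mol); none of these numbers says how accurate the continuum model is. Worked on this pair: a move of 0.3 kcal/mol, within the 0.4 kcal/mol that eight of ten keep; the order of the two holds, with the bromo member the lower in the gas phase as in the conductor-like model of toluene.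

How often such an estimate holds was counted on some computed cases of the class; for further cases it may hold less often.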